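`C#C[CH2:3][N:8]=[C:6](C)[CH3:5]`

Look at what sits at the reacting atoms: C3 carries an ethynyl group and two hydrogens, C6 carries two methyl groups, and N8 stands between these two carbons. Here is the reaction as drawn: `C#C[CH2:3][N:8]=[C:6](C)[CH3:5]>>C#C[CH:3]=[N+:8]=[C-:6]C.[CH4:5]`. In this step a carbon-hydrogen bond forms, a carbon-carbon bond breaks, a carbon-hydrogen bond breaks and a carbon-nitrogen single bond becomes a double bond; the steps of its class, steps that start from one molecule, taken from two public data sets and computed anew, all share this pattern of bonds between the same elements. Membership goes by the changing bonds and by which of them share an atom, not by what else the molecule bears; the largest member has 10 non-hydrogen atoms.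

What do you start from? One molecule, an imine, with a double bond from N8 to C6 and a single bond from N8 to C3. Which atoms do you need to keep your eye on? One hydrogen on C3 is named H3, and one methyl group on C6 has the carbon C5. Now follow H3. C3-H3 breaks and C5-H3 forms, so this hydrogen ends up on the methyl carbon C5. What happens to that methyl group? C5-C6 breaks, and the group leaves as methane, with H3 as one of its four hydrogens. One molecule has become two. And what is new in the larger product? C3-N8 rises to a double bond, which gives N8 a double bond to each of its two carbon neighbours. As drawn, N8 bears a positive formal charge and C6 a negative one; C3 now bears one hydrogen, and C6 has one methyl group.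

One level throughout, B3LYP-D3(BJ)/def2-SVP, gas phase, geometries and harmonic frequencies included; in this class one molecule passes through the saddle point; each barrier is taken from the minimum at the reactant end of the path. No vibration is ever at rest; what all of them keep at absolute zero is the zero-point energy, and its change enters the barrier. In electronic energy the barrier is 80.0 kcal/mol, with zero-point energy 74.3 kcal/mol: this step's correction comes to -5.7 kcal/mol. Counted over 69 of the class's steps, the correction has a median of -5.8 kcal/mol; the middle four fifths reach from -6.5 kcal/mol to -4.4 kcal/mol; the step told here lies inside that range. Taking 5.8 kcal/mol off the electronic barrier of each of these steps gave the one with zero-point energy to within 1.4 kcal/mol in at least four cases in five: the margin to keep. On this step the rule predicts 74.2 kcal/mol, the calculation finds 74.3 kcal/mol, 0.1 kcal/mol away, inside the margin. With the geometries unchanged, a better level, ωB97M-V/def2-TZVP, gives this step an electronic barrier of 88.0 kcal/mol.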